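`C[C:4]1(O)[C:5](=O)[O:8][C:6]1(C)C`

C4-C5, C6-O8, C4-C6 and C5-O8 are the bonds to watch in `C[C:4]1(O)[C:5](=O)[O:8][C:6]1(C)C>>C[C:4](O)=[C:6](C)C.O=[C:5]=[O:8]`.

The steps classed with this one are steps that start from one molecule, taken from two public data sets and computed anew; they share one pattern of bonds with it: a carbon-carbon bond breaks, a carbon-oxygen bond breaks, a carbon-carbon single bond becomes a double bond and a carbon-oxygen single bond becomes a double bond. The sorting looks at the changing bonds and at which of them share an atom, at nothing beyond in the molecule; the members hold up to 9 non-hydrogen atoms.

The starting material is a four-membered lactone, with C4, C5, O8 and C6 making up the ring. C5 is the carbonyl carbon of the lactone, with its second oxygen outside the ring as the carbonyl oxygen. O8 is the ring oxygen, linking C5 to C6. C4 stands next to the carbonyl carbon and carries a hydroxyl group and a methyl group beside its two ring bonds. C6 carries two methyl groups. None of the four ring atoms bears a hydrogen.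

In this step the ring opens at two opposite sides: C4-C5 breaks and C6-O8 breaks. C4-C6 rises to a double bond, and C5-O8 rises to a double bond. One molecule gives two. The first is an enol, where C4 now bears the hydroxyl group and a methyl group on the new double bond, and C6 bears two methyl groups on it. The second is carbon dioxide, with C5 now doubly bonded to O8 and to the former carbonyl oxygen. At the saddle point the reacting atoms C4, C5, O8 and C6 form a ring of four atoms.

The two barriers are taken from the minimum at the reactant end of the path; one level serves throughout, B3LYP-D3(BJ)/def2-SVP in the gas phase, for geometries and harmonic frequencies too; in this class one molecule passes through the saddle point. The energy that vibrations keep at absolute zero, the zero-point energy, differs between starting point and saddle point: that difference is added to the electronic barrier. This step's barrier: 29.5 kcal/mol in electronic energy, 27.2 kcal/mol with zero-point energy; the correction is -2.3 kcal/mol. Among 90 steps of this class the correction runs from -4.0 kcal/mol to -2.4 kcal/mol in four cases of five, with -3.1 kcal/mol as its median; the step told here lies over that range. With 3.1 kcal/mol taken off, the electronic barrier met the barrier with zero-point energy within 0.9 kcal/mol in at least four of five counted steps; the same serves for a further step of the class. Applied here the rule yields 26.4 kcal/mol, the calculation 27.2 kcal/mol; that leaves 0.8 kcal/mol, which is inside the margin; the margin is the greater distance from the median to an end of the range, so a step past the end nearer the median may still fall inside it.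

How often such an estimate holds was counted on some computed cases of the class; for further cases it may hold less often.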